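`C[Si:8](C)(C)[C:6](C1CCC1)=[O:4]`

The bonds to be made and broken, Si8-O4 and Si8-C6, stand in this drawing: `C[Si:8](C)(C)[C:6](C1CCC1)=[O:4]>>C[Si:8](C)(C)[O:4][C:6]C1CCC1`. The step drawn here, read from left to right, is a 1,2-shift of silicon from carbon to oxygen in an acylsilane. The reactant `C[Si:8](C)(C)[C:6](=[O:4])C1CCC1` has C6 as its carbonyl carbon, double-bonded to O4 and single-bonded to Si8 and to one carbon of a cyclobutane ring. That ring has four carbons, and its carbon attached to C6 bears one hydrogen. Si8 carries three methyl groups besides C6, and O4 has C6 as its sole partner. Si8-C6 breaks, and silicon passes from C6 to O4. Si8-O4 forms, which makes O4 the bridge between Si8 and C6. C6-O4 drops to a single bond. The product `C[Si:8](C)(C)[O:4][C:6]C1CCC1` is a siloxycarbene: C6 is bonded to O4 and to the ring carbon, and it has no hydrogen and no third partner. Neither structure carries a formal charge. All barriers rest on electronic energies from B3LYP-D3(BJ)/def2-SVP; every barrier is taken from the reactant at its lowest located minimum; every structure stays as optimised in the gas phase; a solvent model changes the energy alone. This step's barrier is 37.2 kcal/mol in the gas phase and 39.0 kcal/mol in a conductor-like polarizable continuum model of acetonitrile: the change of medium shifts the barrier by +1.8 kcal/mol. With 105 steps of this class counted, the barrier shifts by a median of +1.0 kcal/mol, in eight of ten steps by +0.2 kcal/mol to +1.7 kcal/mol; this step is one of the counted; it lies above that span. Should a further step of the class come up, add 1.0 kcal/mol to its barrier in the gas phase to estimate the one in the conductor-like model of acetonitrile, plus or minus 0.8 kcal/mol (so far does the span reach from its median); such a margin leaves the continuum model's own error aside; more than half of the median shift is margin here (0.8 kcal/mol of 1.0 kcal/mol): the direction carries to a further step, the size much less so. On the present step 37.2 kcal/mol plus 1.0 kcal/mol comes out at 38.2 kcal/mol; in the conductor-like model of acetonitrile the calculation finds 39.0 kcal/mol; the gap, 0.8 kcal/mol, lies inside the margin; without the 1.0 kcal/mol of the rule the gap is 1.8 kcal/mol; a step past the span's end nearer the median may still be inside the margin, which goes by the longer side. B3LYP-D3(BJ)/def2-SVP puts this step's gas-phase barrier too high: on the same geometries ωB97M-V/def2-TZVP gives 30.1 kcal/mol.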